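Student: Which bonds change in this step, `[CH2:9]=[CH:6]COc1c(C(c2cc(Cl)c(n2-c2c(Cl)c([nH]c2C(=O)c2ccc(cc2O)C#C)Cl)Cl)=O)ccc(C#C)[c:4]1>>C(c1ccc(cc1O)C#C)(=O)c1[nH]c(Cl)c(Cl)c1-n1c(C(c2ccc([c:4]3c2OC[C@H:6]3[CH2:9])C#C)=O)cc(Cl)c1Cl`, and what does it cost?

Tutor: Take the labels in turn. C4-C6 forms, and it is the one new bond in the drawing. C6-C9, the double bond of the allyl group, becomes single. No bond breaks outright.

Now look at what surrounds these atoms. In the reactant, C4 is the ring carbon that carries the radical. One of its ring neighbours bears the ethynyl group, and the other bears the oxygen that holds the allyl group. C6 is the inner alkene carbon, bonded to the methylene on that oxygen, and C9 is the terminal methylene. In the product, C9 carries the radical and stands outside the new ring. That ring holds C4, C6, the methylene, the oxygen and the aromatic carbon bearing that oxygen. In kind, the step is a closure of a five-membered ring by an aryl radical on an allyl group.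

Two questions are open. How close are C4 and C6 at the saddle, and how long is C6-C9 there? The computation shows a C4-C6 distance of 2.35 Å at the transition state, with C6-C9 of length 1.34 Å at the saddle point. Set beside these are C6-C9 at 1.32 Å at the path's reactant end and C6-C9 at 1.49 Å at the path's end. The new bond stands in the product picture as C4-C6 at 1.52 Å at the product end.

What remains is the energy: how high is the barrier, and where does the step finish? For these numbers, gas-phase electronic energy is meant, measured from the minimum at the start of the path. Both geometries and energies rest on a neural network potential named OrbMol v2. The ring closure has a barrier of 3.0 kcal/mol. The step comes out with a -35.6 kcal/mol reaction energy between the path's two minima. The path was traced from a single initial conformer. The potential mimics ωB97M-V in def2-TZVPD.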